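`C/[N:1]=[CH:6]/[C:7](=[O:5])[NH2:3]`

Which bonds have to be made and broken, and between which of the atoms N1, N3 and C7, in `C/[N:1]=[CH:6]/[C:7](=[O:5])[NH2:3]>>C[N:1]([CH:6]=[C:7]=[O:5])[NH2:3]`?

In this step, as in every member of its class, a nitrogen-nitrogen bond forms, a carbon-nitrogen bond breaks, a carbon-carbon single bond becomes a double bond and a carbon-nitrogen double bond becomes a single bond; the members are steps that start from one molecule, all from a public data set and recomputed here. The sorting looks at the changing bonds and at which of them share an atom, at nothing beyond in the molecule; the members hold up to 9 non-hydrogen atoms.

What stands at these atoms in the reactant? The molecule is one open chain, an imine joined to a primary amide. N1 carries the methyl group and is double-bonded to C6. C6 bears one hydrogen and is single-bonded to C7, the carbonyl carbon of the amide. C7 carries O5 as its carbonyl oxygen and N3 as an amino group with two hydrogens. N1 and N3 share no bond as drawn; C6 and C7 link them.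

Which labelled bond undergoes which change? N3-N1 is the new bond, and C7-N3 breaks. C7-C6 rises to a double bond, and C6-N1 drops to a single bond.

Which atoms make up the ring at the saddle point? Four of the five labelled atoms form it, namely N1, C6, C7 and N3, and O5 lies outside it.

What is new in the product? It ends in a ketene, with C7 double-bonded to both C6 and O5. N1 now bears three single bonds, to the methyl carbon, to C6 and to N3, and the amino group N3 stands on N1 as a hydrazine.

The two barriers are taken from the minimum at the reactant end of the path; one level serves throughout, B3LYP-D3(BJ)/def2-SVP in the gas phase, for geometries and harmonic frequencies too; in this class one molecule passes through the saddle point. The energy that vibrations keep at absolute zero, the zero-point energy, differs between starting point and saddle point: that difference is added to the electronic barrier. -2.0 kcal/mol: that is the correction of this step, whose barrier is 93.3 kcal/mol in electronic energy and 91.3 kcal/mol with zero-point energy. The class is counted over 56 steps: their median correction is -2.1 kcal/mol, and four in five of them fall between -2.8 kcal/mol and -1.5 kcal/mol; the step told here lies inside that range. The rule to carry over: electronic barrier less 2.1 kcal/mol gives the barrier with zero-point energy, within 0.7 kcal/mol for at least four in five counted steps. What the median correction gives here, 91.2 kcal/mol, misses the computed 91.3 kcal/mol by 0.1 kcal/mol: inside the margin.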